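Which groups sit on the reacting atoms? The step is drawn as `C[C:3](C)=[CH:9]F.Clc1ccc([C:1](=[O:6])[O:7][OH:5])cc1>>C[C:3]1(C)[C@H:9](F)[O:5]1.Clc1ccc([C:1]([OH:6])=[O:7])cc1`. C3 carries two methyl groups, and C9 carries a fluorine and a hydrogen. A double bond joins the two carbons. In the other reactant, O5 holds H5 and is bonded to O7. O7 is bonded to C1, which also carries O6 by a double bond and a benzene ring with a chlorine para to C1.

The step drawn here, read from left to right, is an epoxidation of an alkene by a peracid (the Prilezhaev reaction).

Which bonds must change? C3-O5, C9-O5 and H5-O6 form, while O5-H5 and O5-O7 break. C3-C9 drops to a single bond. O7-C1 rises to a double bond, and C1-O6 drops to a single bond. The product `CC1(C)O[C@H]1F` holds a three-membered ring of two carbons and one oxygen.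

How high should the climb be? The forecaster reasoned from the gas-phase barriers of ordinary alkenes with this kind of reagent. The fluorine on C9 should push that barrier up, since it would pull electron density out of the double bond. The two methyl groups on C3 should make the double bond a better nucleophile. The chlorine on the ring should make the reagent a stronger electrophile. The forecaster judged that these two effects would pull the barrier back down.

And where should the step end? The forecaster reasoned that a weak oxygen-oxygen bond and a carbon-carbon pi bond would be traded for two carbon-oxygen sigma bonds, and that a carboxylic acid would form as well. The forecaster expected the fluorine on the ring carbon to add some stabilisation.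

So what does the barrier come to? The setting, unless another is named: electronic energy, ωB97M-V/def2-TZVP//B3LYP-D3(BJ)/def2-SVP, the gas phase, with a barrier measured from the separated molecules. The calculation arrives at a 20.1 kcal/mol barrier in electronic energy above the separated molecules at ωB97M-V/def2-TZVP//B3LYP-D3(BJ)/def2-SVP in the gas phase. The blind forecast of 16.0 kcal/mol for the barrier in electronic energy above the separated molecules at ωB97M-V/def2-TZVP//B3LYP-D3(BJ)/def2-SVP in the gas phase turned out 4.1 kcal/mol too low.

Does this number depend on the method applied to the structures? One set of structures, the saddle point and the minima on both sides as optimised at B3LYP-D3(BJ)/def2-SVP, gives a barrier in electronic energy above the separated molecules in the gas phase of 9.4 kcal/mol at B3LYP-D3(BJ)/def2-SVP, 12.8 kcal/mol at PBE0-D3(BJ)/def2-SVP, 14.3 kcal/mol at PBE0-D3(BJ)/def2-TZVP, 17.7 kcal/mol at ωB97X-D/6-311+G(d,p) and 20.1 kcal/mol at ωB97M-V/def2-TZVP. Shift by shift, in electronic energy in the gas phase, the change from B3LYP-D3(BJ)/def2-SVP to PBE0-D3(BJ)/def2-SVP//B3LYP-D3(BJ)/def2-SVP raises the barrier, counted from the separated molecules, by 3.4 kcal/mol. Next, in electronic energy in the gas phase, the change from B3LYP-D3(BJ)/def2-SVP to PBE0-D3(BJ)/def2-TZVP//B3LYP-D3(BJ)/def2-SVP raises the barrier, counted from the separated molecules, by 4.9 kcal/mol. Then, in electronic energy in the gas phase, the change from B3LYP-D3(BJ)/def2-SVP to ωB97X-D/6-311+G(d,p)//B3LYP-D3(BJ)/def2-SVP raises the barrier, counted from the separated molecules, by 8.3 kcal/mol.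

What does a surrounding continuum do to the barrier? Four settings answer this. To begin, going from the gas phase to a conductor-like polarizable continuum model of acetonitrile at B3LYP-D3(BJ)/def2-SVP, in electronic energy, lowers the barrier, counted from the separated molecules, by 2.5 kcal/mol. Alongside it, going from the gas phase to the SMD (solvation model based on density) continuum model of acetonitrile at B3LYP-D3(BJ)/def2-SVP, in electronic energy, lowers the barrier, counted from the separated molecules, by 1.8 kcal/mol. Then, going from the gas phase to a conductor-like polarizable continuum model of toluene at B3LYP-D3(BJ)/def2-SVP, in electronic energy, lowers the barrier, counted from the separated molecules, by 1.2 kcal/mol. Finally, going from the gas phase to the SMD (solvation model based on density) continuum model of toluene at B3LYP-D3(BJ)/def2-SVP, in electronic energy, moves the barrier, counted from the separated molecules, by 0.5 kcal/mol: the two values count as about the same.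

Where does the step lead? The step has a reaction energy that comes to -62.9 kcal/mol in electronic energy between the minima at the two ends of the path at B3LYP-D3(BJ)/def2-SVP in the gas phase. The same path has a reaction energy that comes to -63.0 kcal/mol in electronic energy between the minima at the two ends of the path at ωB97M-V/def2-TZVP//B3LYP-D3(BJ)/def2-SVP in the gas phase. The two sides have a reaction energy that comes to -58.3 kcal/mol in electronic energy between the separate, relaxed molecules of the two sides at ωB97M-V/def2-TZVP//B3LYP-D3(BJ)/def2-SVP in the gas phase. The blind forecast of -52.0 kcal/mol for the reaction energy in electronic energy between the separate, relaxed molecules of the two sides at ωB97M-V/def2-TZVP//B3LYP-D3(BJ)/def2-SVP in the gas phase turned out 6.3 kcal/mol too high.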